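What has to happen to the bonds in `O=[C:3]=[CH:2]Cl.CC(C)(C)C[CH:4]=[O:8]>>CC(C)(C)C[C@H:4]1[C@@H:2](Cl)[C:3](=O)[O:8]1`, and how high is the barrier of this step?

Two bonds have to be made, C2-C4 and C3-O8, and two double bonds have to give way: C2-C3 drops to a single bond, and C4-O8 drops to a single bond. As drawn, from left to right, this step is a [2+2] cycloaddition of a ketene with a carbonyl compound to a beta-lactone.

Let us take the molecules in turn, reading each from its drawing. The ketene here is `O=[C:3]=[CH:2]Cl`. Its chain of heavy atoms runs from a terminal oxygen through C3 to C2. C3 is the central carbon: it has a double bond to that oxygen and a double bond to C2, and it carries no hydrogen. C2 is the end carbon, and it bears one chlorine and one hydrogen.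

The carbonyl compound is `CC(C)(C)C[CH:4]=[O:8]`, an aldehyde. C4 is its carbonyl carbon, double-bonded to O8, and it bears one hydrogen and a methylene group. That methylene group carries a tert-butyl group, and neither group has a bond that changes in this step.

Now read the two new bonds against the two double bonds. Each end of C4-O8 is joined to one end of C2-C3: the carbon C4 to C2, and the oxygen O8 to C3.

The product, `CC(C)(C)C[C@@H:4]1[O:8][C:3](=O)[C@@H:2]1Cl`, contains a four-membered ring of three carbons and one oxygen. In it, C3 bears O8 and its carbonyl oxygen, C2 bears C4 beside its chlorine and hydrogen, and C4 bears O8 beside its hydrogen and methylene group. C2 and C4 are both drawn as stereocentres.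

In this class two molecules meet at the saddle point; level, geometries and harmonic frequencies: B3LYP-D3(BJ)/def2-SVP, gas phase; both barriers count from the separated molecules. Zero-point energy is what a molecule's vibrations keep at absolute zero; a barrier takes in its change from starting point to saddle point. The barrier goes from 12.6 kcal/mol in electronic energy to 14.1 kcal/mol with zero-point energy: by +1.5 kcal/mol. Four in five of 380 counted reactions of the class show a correction from +1.2 kcal/mol to +1.9 kcal/mol, median +1.6 kcal/mol. A margin of 0.4 kcal/mol around the electronic barrier plus 1.6 kcal/mol took in at least four in five of these reactions: keep it for a further reaction. 12.6 kcal/mol plus 1.6 kcal/mol makes 14.2 kcal/mol; computed: 14.1 kcal/mol; the gap, 0.1 kcal/mol, lies inside the margin.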